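Notes to self on one step: `O=[N+]([O-])c1cccc([C:2]([CH2:4][O:6][CH:3]=[CH2:5])=[CH2:1])c1>>O=[N+]([O-])c1cccc([C:2](=[CH2:4])[CH2:1][CH2:5][CH:3]=[O:6])c1`. The forecaster pictured one concerted shift through a six-membered ring. That shift should turn the ether into an aldehyde and leave a new alkene between C2 and C4.

The step drawn here, read from left to right, is a Claisen-type [3,3]-sigmatropic rearrangement of an allyl vinyl or allyl aryl ether, sulfide or amine.

Now the atoms as drawn. C2 carries the nitrophenyl ring and two carbon neighbours: C1, a terminal methylene held by a double bond, and C4, a methylene joined by a single bond to the ether oxygen O6. O6 also carries the vinyl group, with C3 bonded to the oxygen and C5 as the terminal carbon. So the chain runs C1, C2, C4, O6, C3, C5, six atoms with C1 and C5 at its ends. On the aldehyde side, C5-C1 is the new bond and O6-C4 breaks. C3-O6 rises to a double bond, and so does C4-C2. C5-C3 drops to a single bond, and so does C2-C1. The nitrophenyl ring is drawn alike on both sides.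

Now the forecast. The forecaster reasoned that the substituents should shift the barrier only modestly. The nitrophenyl ring on C2 was thought to gain little at the saddle point, since it would be conjugated with a full double bond at both ends of the path. The forecaster reasoned that the same ring should slightly lower the electron density at C1 and C2 and so marginally disfavour the new carbon-carbon bond. Developing carbonyl character on the oxygen-bearing fragment should be stabilising, and the forecaster judged that the two effects would roughly cancel. The barrier should then sit close to that of a simple allyl vinyl ether. The forecaster assumed that the loss of internal rotors in the cyclic transition state would count in the free energy.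

For the geometry, the forecaster expected O6-C4 to be only partly stretched at the saddle point and C5-C1 to be still long. The forecaster expected both partial bonds to lie somewhere between their reactant and product values. The forecaster concluded that the transition state would be central.

Now the calculation. What follows is free energy (harmonic, 1 M) at ωB97M-V/def2-TZVP on geometries from B3LYP-D3(BJ)/def2-SVP in the gas phase, with each barrier counted from the minimum at the reactant end of the path, wherever nothing else is named. For the climb to the saddle point, the calculation gives a barrier of 29.7 kcal/mol at ωB97M-V/def2-TZVP//B3LYP-D3(BJ)/def2-SVP in the gas phase, in free energy (harmonic, 1 M), above the minimum at the reactant end of the path. The blind forecast of 29.5 kcal/mol for the barrier in free energy (harmonic, 1 M) above the minimum at the reactant end of the path at ωB97M-V/def2-TZVP//B3LYP-D3(BJ)/def2-SVP in the gas phase came out 0.2 kcal/mol too low, which counts as a hit. The step as a whole carries a -19.1 kcal/mol reaction energy at ωB97M-V/def2-TZVP//B3LYP-D3(BJ)/def2-SVP in the gas phase, in free energy (harmonic, 1 M), between the minima at the two ends of the path.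

The path has a single stage. At the saddle point the six reacting atoms form a ring, lying roughly as in the chair form of cyclohexane. For the bond that breaks, the ether has an O6-C4 distance of 1.42 Å at the reactant end of the path, and the saddle point has an O6-C4 distance of 1.89 Å at the transition state. The forecast of 1.95 Å for O6-C4 came out 0.06 Å too long, which counts as a hit. For the new bond, the aldehyde has a C5-C1 distance of 1.54 Å at the product end of the path, and the optimised saddle point has a C5-C1 distance of 2.31 Å at the transition state. The forecast of 2.25 Å for C5-C1 came out 0.06 Å too short, which counts as a hit.

On to the electrons. By bond order is meant the Wiberg bond order in the IAO basis, by charge the IAO charge, at B3LYP-D3(BJ)/def2-SVP. The two bonds that form and break show C5-C1 with a bond order of 0.33 at the transition state and O6-C4 with a bond order of 0.46. The saddle point also shows C3-O6 with a bond order of 1.37 and C4-C2 with a bond order of 1.33, the two bonds drawn double on the aldehyde side. The two bonds drawn double on the ether side come to C5-C3 with a bond order of 1.53 and C2-C1 with a bond order of 1.49.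

How far along is the step? C5-C1 has made 33% of its change in bond order, and O6-C4 has made 51% of its change in bond order. The two forming and breaking bonds have made 42% of their change in bond order on average. The saddle point has a synchronicity of 0.80 at the transition state. The blind forecast that the transition state would be central holds: the transition state is central.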